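`C/[N+:3]([CH2-:7])=[CH:8]/c1ccccc1.CC(=O)[C:4]#[CH:2]`

In the drawing, a phenyl group sits on C8 and a methyl group on N3 of the ylide, and an acetyl group sits on C4 of the alkyne: `C/[N+:3]([CH2-:7])=[CH:8]/c1ccccc1.CC(=O)[C:4]#[CH:2]>>CC(=O)[C:4]1=[CH:2][CH2:7][N:3](C)[C@H:8]1c1ccccc1`. As drawn, from left to right, this step is a 1,3-dipolar cycloaddition of an azomethine ylide to an alkyne. The ylide presents a chain of three atoms, C7, N3 and C8. C7 is a methylene end with a formal negative charge, N3 carries a formal positive charge, and N3 is double-bonded to C8, which holds one hydrogen besides its phenyl group. The alkyne is a methyl ketone: the carbonyl carbon of its acetyl group is bonded directly to C4, and the other alkyne carbon, C2, is terminal and holds one hydrogen. The product is a neutral ring of five atoms, N3, C7, C2, C4 and C8, with nitrogen as its one heteroatom. On the product side, C8-C4 forms and C7-C2 forms, joining the two ends of the ylide chain to the two alkyne carbons. No bond breaks in the drawing. C8-N3 drops to a single bond, and C4-C2 drops to a double bond, the one carbon-carbon double bond of the ring. The product shows no formal charge on N3 or C7; N3 is an amine nitrogen bonded to C7, C8 and its methyl group. C7 is a ring methylene between N3 and C2. C8 has four different substituents, N3, C4, phenyl and hydrogen, and is a stereocentre with one configuration drawn. The acetyl group on C4 stands on the ring double bond, next to the phenyl-bearing C8. Each reaction energy is taken between the separate, relaxed molecules of the two sides; the comparison is of electronic energies in the gas phase; one set of geometries, optimised at B3LYP-D3(BJ)/def2-SVP, serves both levels. This step's reaction energy is -86.0 kcal/mol at B3LYP-D3(BJ)/def2-SVP and -89.9 kcal/mol at ωB97M-V/def2-TZVP: a shift of -3.9 kcal/mol. Within the class, over 482 counted steps, the shift has a median of -3.8 kcal/mol, eight of ten from -5.5 kcal/mol to -1.4 kcal/mol; this step, one of those counted, lies inside that span. As to a further step of the class, the estimate of the reaction energy at ωB97M-V/def2-TZVP is the value at B3LYP-D3(BJ)/def2-SVP less 3.8 kcal/mol, allowing 2.4 kcal/mol, as far as that span reaches from the median; what the margin covers is the shift's spread among the counted steps, not the error of either level. For this step the rule yields -86.0 kcal/mol less 3.8 kcal/mol, that is -89.8 kcal/mol; the calculation at ωB97M-V/def2-TZVP has -89.9 kcal/mol; the difference, 0.1 kcal/mol, is inside the margin.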